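The bonds to be made and broken in `CC(=O)O[C@@H:3]1[CH2:4][CH:6]=[N:7]1>>CC(=O)O/[CH:3]=[N:7]\[CH:6]=[CH2:4]` come to four: C4-C3 breaks, C4-C6 rises to a double bond, N7-C3 rises to a double bond, and C6-N7 drops to a single bond. The step drawn here, read from left to right, is a four-electron ring opening of a 1-azetine.

Take nothing in that drawing on trust and check it atom by atom. The left-hand structure, `CC(=O)O[C@@H:3]1[CH2:4][CH:6]=[N:7]1`, holds a four-membered ring. C3 and C4 are its saturated carbons, C6 and N7 share its double bond, and C3 carries the acetoxy group. The right-hand structure, `[CH2:4]=[CH:6]/[N:7]=[CH:3]\OC(C)=O`, has no ring at all. Count the hydrogens on both sides: C3 has one, C4 has two, C6 has one, and the counts are the same in both structures. The acetoxy group stays on C3 through its oxygen and takes part in none of the four changes. What the drawing cannot tell is how high the climb is and where along the path the saddle point lies.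

Words such as barrier and bond order are worth nothing until they are pinned down. Barriers are counted from the minimum at the reactant end of the path; unless something else is named they are given in electronic energy, in the gas phase, at B3LYP-D3(BJ)/def2-SVP. Charges are IAO charges and bond orders are Wiberg bond orders in the IAO basis.

Start with the bond that has to go. How long is C4-C3 in the calculation, and what bond order does it keep? 3% into the stretch of the path in which the bonds change, the electronic energy at B3LYP-D3(BJ)/def2-SVP in the gas phase stands at 15.3 kcal/mol above the minimum at the reactant end of the path; C4-C3 is 1.77 Å long (bond order 0.91).

Where does the transition state lie? The transition state lies at 51% of the stretch of the path in which the bonds change.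

At that place, how long is C4-C3, and what bond order does it have? 51% into the stretch of the path in which the bonds change, the electronic energy at B3LYP-D3(BJ)/def2-SVP in the gas phase stands at 39.4 kcal/mol above the minimum at the reactant end of the path; C4-C3 is 2.14 Å long (bond order 0.54).

Taking all the bond changes as a whole, how far have they come there? Judged by how far the bond changes have come, the transition state is central.

And C4-C3 on its own: where along the path does it reach the midpoint of its change? C4-C3 is half changed at 52% of the stretch of the path in which the bonds change.

How high is that saddle point, and what does a second level of theory say? The calculation gives a 39.4 kcal/mol barrier in electronic energy above the minimum at the reactant end of the path at B3LYP-D3(BJ)/def2-SVP in the gas phase. Beside it stands a 43.1 kcal/mol barrier in electronic energy above the minimum at the reactant end of the path at ωB97M-V/def2-TZVP//B3LYP-D3(BJ)/def2-SVP in the gas phase.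

Does the path stop anywhere on the way, at an intermediate between the two drawn structures? The path runs in one stage.

What remains of C4-C3 past the saddle point? 96% into the stretch of the path in which the bonds change, the electronic energy at B3LYP-D3(BJ)/def2-SVP in the gas phase stands at 18.7 kcal/mol above the minimum at the reactant end of the path; C4-C3 is 2.46 Å long (bond order 0.12). At 96% of that stretch the path is not yet at its end: the energy there lies 29.9 kcal/mol above the minimum at the product end of the path. For the whole step the calculation finds a -11.2 kcal/mol reaction energy in electronic energy between the minima at the two ends of the path at B3LYP-D3(BJ)/def2-SVP in the gas phase.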